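Draw the two quinones side by side and the difference is one group. `COC(=O)[C:7]1=[CH:8]C(=O)C=CC1=O` carries a methoxycarbonyl group on C7, `CC(=O)[C:7]1=[CH:8]C(=O)C=CC1=O` carries an acetyl group at the same spot, and C8, the other end of the ring double bond, bears a hydrogen in both. Each quinone meets nitrous oxide, `[N-:3]=[N+:9]=[O:6]`, at that double bond. O6 forms a new bond to C8 and N3 forms a new bond to C7, and a ring of five atoms closes onto the quinone. C8-C7 drops to a single bond, and O6-N9 drops to a single bond as well. The group that changes sits directly on an atom that gains a bond; everything else in the two reactions is identical.

The forecaster reasoned that a ketone carbonyl would pull harder on the ring than an ester carbonyl. It reasoned that the methoxy oxygen would feed electron density back into its carbonyl and blunt that pull. The acetyl quinone should then have the lower-lying empty orbital and the more electrophilic double bond. The forecaster expected a mild penalty as well, with the methoxy group placed near the incoming nitrous oxide. Both effects should push the same way. The forecaster concluded that the acetyl member would have the lower barrier, and it guessed a size for the gap between the two.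

Barriers are counted from the separated molecules; unless something else is named they are given in electronic energy, in the gas phase, at ωB97M-V/def2-TZVP//B3LYP-D3(BJ)/def2-SVP. On the direction of the effect, the blind forecast that the acetyl member would have the lower barrier holds: the barrier in electronic energy above the separated molecules at ωB97M-V/def2-TZVP//B3LYP-D3(BJ)/def2-SVP in the gas phase for the methoxycarbonyl member, 29.6 kcal/mol, is higher than that for the acetyl member, 27.9 kcal/mol. Put as one figure, the barrier in electronic energy above the separated molecules at ωB97M-V/def2-TZVP//B3LYP-D3(BJ)/def2-SVP in the gas phase of the acetyl member lies 1.7 kcal/mol below that of the methoxycarbonyl member. The blind forecast of 1.5 kcal/mol for the gap by which the acetyl member would lie below the other, both barriers taken in electronic energy above the separated molecules at ωB97M-V/def2-TZVP//B3LYP-D3(BJ)/def2-SVP in the gas phase, came out 0.2 kcal/mol too small, which counts as a hit.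

Next come the transition states themselves. The group sits on C7. The bond to look at is N3-C7, then O6-C8 on the neighbouring carbon. The bond orders are of Wiberg's kind, in the IAO basis, at B3LYP-D3(BJ)/def2-SVP. Along the reaction path, the transition state is central in both members. Taking the two members side by side, the two members are about the same in the mean share of their change in bond order that the two forming bonds have made, the share of its change in bond order that O6-C8 has made, the share of its change in bond order that N3-C7 has made and the synchronicity, all at the transition state. Setting the two new bonds of one transition state against each other, at the transition state of the acetyl member, O6-C8 and N3-C7 are about equally far along.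

Both products carry the group on C7, now joined to N3, with the new ring closed. At that end of the step, the reaction energy in electronic energy between the separate, relaxed molecules of the two sides at ωB97M-V/def2-TZVP//B3LYP-D3(BJ)/def2-SVP in the gas phase for the methoxycarbonyl member, -0.5 kcal/mol, is higher than that for the acetyl member, -1.9 kcal/mol. A second pair of barriers stands beside the first: the barrier in electronic energy above the separated molecules at B3LYP-D3(BJ)/def2-SVP in the gas phase for the methoxycarbonyl member, 26.1 kcal/mol, is higher than that for the acetyl member, 24.6 kcal/mol.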